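Question: which bonds have to be made and broken in `Clc1ccc([N:6]=[N+:4]=[N-:2])cc1.O=C[CH:5]=[CH2:1]>>O=C[C@@H:5]1[N:6](c2ccc(Cl)cc2)[N:4]=[N:2][CH2:1]1`, and what sits at the reacting atoms?

The step drawn here, read from left to right, is a 1,3-dipolar cycloaddition of an azide to an alkene.

Answer: two new bonds have to be made, N6-C5 and N2-C1, and no bond is broken outright. C5-C1 drops to a single bond, and N6-N4 drops to a single bond. The azide `[N-:2]=[N+:4]=[N:6]c1ccc(Cl)cc1` is a chain of three nitrogens, with the formal plus charge on the central N4 and the formal minus charge on the terminal N2. N6 carries a benzene ring, which has a chlorine at the position opposite N6. The alkene `[CH2:1]=[CH:5]C=O` is propenal: C1 is a methylene end, and C5 carries one hydrogen and the aldehyde group. In the product `O=C[C@H:5]1[CH2:1][N:2]=[N:4][N:6]1c1ccc(Cl)cc1`, N6, N4, N2, C1 and C5 make up a five-membered ring that carries no formal charges. C5 is a stereocentre there, drawn with one configuration. At the saddle point the carbonyl group on C5 is s-trans, with its oxygen on the side of its bond to C5 away from the double bond C5-C1.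

The zero of every barrier is the separated molecules; nothing was optimised in a solvent model: the gas-phase geometries are kept, and the energy in such a model is computed on them as they are; barriers are told in electronic energy, at B3LYP-D3(BJ)/def2-SVP. From a conductor-like polarizable continuum model of acetonitrile to the SMD (solvation model based on density) continuum model of acetonitrile this step's barrier goes from 12.8 kcal/mol to 11.3 kcal/mol: the change of model shifts the barrier by -1.5 kcal/mol. Across the 647 steps counted in this class, this change of model moves the barrier by -1.4 kcal/mol in the median; -1.7 kcal/mol to -1.0 kcal/mol covers eight of ten steps; this step is one of the counted; it lies within that span. If a further step of this class is in question, take 1.4 kcal/mol off its barrier in the conductor-like model of acetonitrile to estimate the one in the SMD model of acetonitrile; that estimate has a margin of 0.4 kcal/mol (so far does the span reach from its median); that margin is on the change of model alone. Worked through for this step, 12.8 kcal/mol less 1.4 kcal/mol equals 11.4 kcal/mol, and the calculation in the SMD model of acetonitrile has 11.3 kcal/mol, and that leaves 0.1 kcal/mol, inside the margin; had nothing been taken off, 1.5 kcal/mol would lie between the two.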